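Start with what you can read off the drawing: `CC(C)=CCC/C(C)=C/CC/C(C)=C/[CH:1]=[CH:3]/C(N)=O.C1[CH:5]=[CH:9][CH:2]=[CH:4]1.FC(F)(F)c1cc(NC(=S)Nc2cc(C(F)(F)F)cc(C(F)(F)F)c2)cc(C(F)(F)F)c1>>CC(C)=CCC/C(C)=C/CC/C(C)=C/[C@@H:1]1[C@@H:3](C(N)=O)[C@@H:4]2C[C@H:5]1[CH:9]=[CH:2]2.FC(F)(F)c1cc(NC(=S)Nc2cc(C(F)(F)F)cc(C(F)(F)F)c2)cc(C(F)(F)F)c1`. What sits on the reacting atoms? In the substrate, C3 carries the amide group. C1 carries a long unsaturated chain, and the nearest carbon-carbon double bond of that chain stands right beside C1. The cyclopentadiene is a five-membered ring. Its two double bonds are C5-C9 and C2-C4, and a methylene carbon joins C4 to C5. The diaryl thiourea appears unchanged on both sides of the arrow, and each of its aryl rings carries two trifluoromethyl groups.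

Which bonds have to change? You can see that C1-C5 forms and C3-C4 forms. C1-C3, C5-C9 and C2-C4 each drop to a single bond, and C9-C2 becomes double. Read left to right, the step is a Diels-Alder reaction of an unsaturated carbonyl compound with a thiourea beside it.

What would you predict from this drawing? The forecaster saw the structures, the bonds that change, the method and the questions, and no number. The forecaster reasoned that the amide would be a weak acceptor because its nitrogen would donate into the carbonyl. The forecaster assumed that the thiourea would bind the amide oxygen and restore some reactivity. The forecaster thought that the chain on C1 would raise the barrier slightly through conjugation with the reacting alkene. The forecaster expected C1 to be the more electrophilic end of the alkene because the amide would polarise it. The forecaster concluded that C1-C5 should be the more advanced bond at the transition state and that C3-C4 should be the less advanced one. The forecaster argued that the difference should stay moderate because the chain on C1 would counter the amide's polarisation. Behind the energies and structures stands the neural network potential OrbMol v2. The potential stands in for ωB97M-V/def2-TZVPD. Energies and geometries both include a correction from a small network taught on like steps at the potential's target DFT level.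

Now turn to the transition state. How long are the two forming bonds? The optimised structure shows lengths of 2.09 Å for C1-C5 and 2.29 Å for C3-C4 in the transition structure. The forecast of 2.15 Å for C1-C5 turned out 0.06 Å too long. At the second forming bond, the guess of 2.40 Å for C3-C4 lay 0.11 Å too long.

How far have the bonds changed in this structure? GFN2-xTB provided the bond orders, of Wiberg's kind. The two new bonds show a C1-C5 bond order of 0.37 in the transition state and a C3-C4 bond order of 0.27. The alkene of the substrate shows a C1-C3 bond order of 1.39. The cyclopentadiene ring shows a C5-C9 bond order of 1.43, a C9-C2 bond order of 1.40 and a C2-C4 bond order of 1.48.

How high is the climb? The scale is gas-phase electronic energy, from the reactant-side minimum; at the start of the path the molecules lie together as one complex. For this step you get a barrier that comes to 20.4 kcal/mol. On the height of the climb, the blind forecast of 18.0 kcal/mol for the barrier lay 2.4 kcal/mol too low. Just one starting arrangement and conformer of the partners was followed.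

And where do the products lie? The step closes with a -16.7 kcal/mol reaction energy between the two end minima, with the products still together as one complex. A hydrogen bond that is not drawn joins a hydrogen on nitrogen of the diaryl thiourea to a carbonyl oxygen at all three points. Not drawn is a hydrogen bond at all three points, from another hydrogen on nitrogen of the diaryl thiourea to a carbonyl oxygen. The carbonyl group on the alkene lies under the diene (endo), and the other approach is not told here.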